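A: Start with what the forecaster could see: the ring `C[C:7]1(C)[CH:9]=[CH:8][NH:3][CH2:4]1`, the open product `C=[NH+]/C=C\[C-](C)C`, and the list of bonds that change. It saw no energy, no length and no charge from the calculation.

B: And what do the drawings alone say?

A: The ring has five atoms. C7 carries two methyl groups and is joined to the methylene carbon C4. C7-C4 breaks, and no new bond appears. In the product C7 is drawn with a negative formal charge and N3 with a positive one, with the C4-N3 bond drawn double.

B: How did the forecaster reason toward a barrier?

A: The forecaster reasoned that the electrons of the breaking bond would go to C7 while the nitrogen lone pair would come to the aid of C4. It reasoned that a charge-separated open form should lie high above the neutral ring. The forecaster concluded that the transition state would have to carry much of that cost, so it expected a very high barrier.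

B: Did the methyl groups count for anything in that reasoning?

A: The forecaster thought that they would do nothing to stabilise negative charge on C7.

B: And the position of the transition state?

A: The forecaster argued that delocalisation should help only once the bond is largely broken. It expected a late transition state for a step this costly, with the breaking bond stretched well past a normal single bond.

B: Now the calculation. What happens to the bond?

A: On the course of the path, the path runs in one stage. The calculation gives C7-C4 at 1.56 Å at the reactant end of the path and C7-C4 at 2.58 Å at the transition state.

B: How are bond orders and charges defined?

A: For what comes next, the charges are IAO charges and the bond orders are of Wiberg's kind, in the IAO basis, at B3LYP-D3(BJ)/def2-SVP. The calculation gives a bond order of 0.39 for C7-C4 at the transition state, and C7-C4 has made 67% of its change in bond order. Around the ring it gives a bond order of 1.40 for C7-C9, a bond order of 1.27 for C4-N3 and a bond order of 1.48 for C9-C8.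

B: Where does the charge go?

A: The calculation puts 0.06 e on C7 at the reactant end of the path and 0.00 e on C7 at the transition state. For the methylene carbon it gives -0.13 e on C4 at the reactant end of the path and -0.32 e on C4 at the transition state. The forecaster's guess that the electrons would go to C7 does not hold at the transition state, where C4 has gained more negative charge than C7.

B: Then the energies. By what convention?

A: Here barriers are counted from the minimum at the reactant end of the path; unless something else is named they are given in electronic energy, in the gas phase, at M06-2X/def2-TZVP//B3LYP-D3(BJ)/def2-SVP. The calculation gives a 56.6 kcal/mol barrier in electronic energy above the minimum at the reactant end of the path at M06-2X/def2-TZVP//B3LYP-D3(BJ)/def2-SVP in the gas phase. For the step as a whole it gives a reaction energy of 41.6 kcal/mol in electronic energy between the minima at the two ends of the path at M06-2X/def2-TZVP//B3LYP-D3(BJ)/def2-SVP in the gas phase.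

B: Go through the verdicts. The barrier?

A: On the barrier: the blind forecast of 58.0 kcal/mol for the barrier in electronic energy above the minimum at the reactant end of the path at M06-2X/def2-TZVP//B3LYP-D3(BJ)/def2-SVP in the gas phase came out 1.4 kcal/mol too high, which counts as a hit.

B: The position along the path?

A: On the position: the blind forecast that the transition state would be late holds: this is a late transition state.

B: And the length of the breaking bond?

A: On that length: the blind forecast of 2.20 Å for C7-C4 at the transition state came out 0.38 Å too short.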